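`C[C:9](=[O:4])[O:7][CH2:8][CH2:2]C1CCC1>>C[C:9]([OH:4])=[O:7].C1CC([CH:2]=[CH2:8])C1`

`C[C:9](=[O:4])[O:7][CH2:8][CH2:2]c1ncco1>>C[C:9]([OH:4])=[O:7].c1coc([CH:2]=[CH2:8])n1`

The two reactions drawn here belong to one class: read from left to right, each is an ester pyrolysis (syn elimination of an acid from a carboxylic or carbonic ester).

In both reactions the reacting atoms and their connections are the same. Each reactant is an acetate ester: the carbonyl carbon C9 carries a methyl group, the carbonyl oxygen O4 and the ester oxygen O7, and O7 is joined to a two-carbon chain, the methylene C8 and then the methylene C2, which holds H2. In the cyclobutyl member and the oxazol-2-yl member alike, the H2-O4 bond forms, while the H2-C2 and C8-O7 bonds break. C2-C8 rises to a double bond, O7-C9 rises to a double bond, and C9-O4 drops to a single bond. At the transition state the reacting atoms form a ring of six atoms. The one group that is changed stands directly on C2, an atom at which a bond breaks. In the cyclobutyl member it is a four-membered ring of carbon atoms, attached through one ring carbon. In the oxazol-2-yl member it is a five-membered ring holding one oxygen and one nitrogen, attached through the ring carbon between these two atoms. One product of each reaction is acetic acid, with the former H2 on O4. The other is an alkene that keeps the changed group on C2 and ends in a methylene at C8.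

One set of geometries, from the gas phase, serves both media; for either member a barrier is the height above the reactant at its lowest located minimum; gaps of 1.0 kcal/mol or less are left uncalled; the barriers are told in electronic energy, all of them at B3LYP-D3(BJ)/def2-SVP. The cyclobutyl member comes to a barrier of 49.2 kcal/mol in the gas phase, the oxazol-2-yl member to one of 42.9 kcal/mol: the two lie 6.3 kcal/mol apart, and the oxazol-2-yl member has the lower barrier. In a conductor-like polarizable continuum model of acetonitrile the barrier is 49.0 kcal/mol for the cyclobutyl member and 43.5 kcal/mol for the oxazol-2-yl member; between the two lies a gap of 5.5 kcal/mol, the oxazol-2-yl member being the lower. Going from the gas phase to the conductor-like model of acetonitrile, the barrier of the cyclobutyl member moves by -0.2 kcal/mol, that of the oxazol-2-yl member by +0.6 kcal/mol: the gap (the oxazol-2-yl member's barrier less the cyclobutyl member's) goes from -6.3 kcal/mol to -5.5 kcal/mol and so moves by 0.8 kcal/mol. Among 157 counted pairs that 169 reactions of the class form, barriers move by 0.6 kcal/mol in the median, gaps by 0.6 kcal/mol, each taken without its sign; in eight of ten pairs the gap moves by 1.4 kcal/mol at most; counted over the 105 pairs whose gap is called in the gas phase: the same order in the conductor-like model of acetonitrile in 99, the other order in none, too close to call in 6; this pair is among those counted. As for a further pair of this class, carry the gap over from the gas phase to the conductor-like model of acetonitrile unchanged and allow 1.4 kcal/mol, which covers eight cases of ten; against a gap's 0.6 kcal/mol, a barrier's own median move is 0.6 kcal/mol: no more; none of these numbers says how accurate the continuum model is. Worked on this pair: a move of 0.8 kcal/mol, within the 1.4 kcal/mol that eight of ten keep; and the order stands: the lower barrier is the oxazol-2-yl member's in the gas phase and in the conductor-like model of acetonitrile.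

How often such an estimate holds was counted on some computed cases of the class; for further cases it may hold less often.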